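`Fc1ccc(Cn2c3c(cccc3)nc2N2CCC(CC2)[N:6]([CH:3]2[CH2:5][CH2:4][CH2:7][CH2:1][CH2:2]2)C)cc1`

The moving part is a cyclohexane ring, C3-C2-C1-C7-C4-C5, which hangs from the rest of this molecule by the single bond between C3 and N6: `Fc1ccc(Cn2c3c(cccc3)nc2N2CCC(CC2)[N:6]([CH:3]2[CH2:5][CH2:4][CH2:7][CH2:1][CH2:2]2)C)cc1`. The step is a cyclohexane ring leaving its chair. The ring has one substituent, on C3; C2 and C5 flank that carbon, C7 lies across the ring from it, and every ring carbon besides C3 carries hydrogens alone. N6 is a tertiary amine nitrogen holding a methyl group and a piperidine ring, bonded at the piperidine carbon opposite that ring's nitrogen. The piperidine nitrogen leads on to a benzimidazole at the carbon between its two nitrogens, and the other benzimidazole nitrogen bears a para-fluorobenzyl group. All of this arm is one substituent on the moving ring. The neural network potential OrbMol v2 produced the geometries and energies. The drawing leaves the shape open. Which way does the substituent on C3 point in the starting chair? Which form does the ring reach at the end of the step? Does the ring pucker deeper at the transition state, or only beyond it? And what does the passage cost in energy? In the chair, N6 on C3 is equatorial. A chair stands at the start and a twist-boat at the end. The ring's puckering amplitude goes from 0.58 Å in the chair to 0.59 Å in the transition structure and to 0.80 Å in the twist-boat. The potential imitates ωB97M-V/def2-TZVPD. The energy profile of this one step is read at the same points along the ring's path. The measure is gas-phase electronic energy, from the starting minimum. The passage from the chair takes a climb of 10.9 kcal/mol to the saddle point. One starting conformer underlies the barrier. The end lies 5.4 kcal/mol above the start, leaving 5.5 kcal/mol for the reverse step. The inverted chair lies beyond this step and was left out.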